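In the case at hand, `CS(=O)(=O)[N:7]=[N+:5]=[N-:1].N#CCOC(=O)[CH:8]=[CH2:6]>>CS(=O)(=O)[N:7]1[N:5]=[N:1][C@H:8](C(=O)OCC#N)[CH2:6]1`, a methylsulfonyl group sits directly on N7, the azide nitrogen attached to sulfur, and N1 is the terminal atom of the chain N7, N5, N1. Partner A is `CS(=O)(=O)[N:7]=[N+:5]=[N-:1]`, which bears N1, N5 and N7, and partner B is `[CH2:6]=[CH:8]C(=O)OCC#N`, which bears C6 and C8. On the alkene, C8 bears the ester group, whose oxygen carries a cyanomethyl chain, and C6 is a methylene end with two hydrogens. As drawn, from left to right, this step is a 1,3-dipolar cycloaddition of an azide to an alkene.

Two bonds form, N7-C6 and N1-C8. C6-C8 drops to a single bond, and N7-N5 drops to a single bond as well. The product holds a five-membered ring of three nitrogen atoms and two carbon atoms. The drawing poses several questions. Does the ring close in a single passage over one saddle point, or through an intermediate? How far apart do the reacting atoms stand at that saddle point, and how far has each new bond come? Does either partner give electrons to the other? How high is the barrier, and where does the step end?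

The path runs in one stage, over a saddle point with a single imaginary frequency of 411i cm-1. In that mode, N7-C6 makes up 54% of the stretching of the two forming bonds in the imaginary mode, and N1-C8 makes up 46% of the stretching of the two forming bonds in the imaginary mode. The optimised structure has 2.00 Å for N7-C6 and 2.26 Å for N1-C8 at the transition state. The finished ring has N7-C6 measuring 1.48 Å at the product end of the path and N1-C8 measuring 1.51 Å.

Progress needs a second measure, and by bond order is meant the Wiberg bond order in the IAO basis, by charge the IAO charge, at B3LYP-D3(BJ)/def2-SVP. The two forming bonds appear as N7-C6 with a bond order of 0.42 at the transition state and N1-C8 with a bond order of 0.31. N7-C6 has made 44% of its change in bond order, and N1-C8 has made 33% of its change in bond order. The same structure has N7-N5 with a bond order of 1.37, C6-C8 with a bond order of 1.46 and N5-N1 with a bond order of 2.17. On average the two forming bonds stand at 39% of their change in bond order, and this is an early transition state.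

Which way do electrons move between the partners? Among the frontier orbitals, the gap from the HOMO of partner A to the LUMO of partner B at B3LYP-D3(BJ)/def2-SVP, 6.3 eV, and the gap from the HOMO of partner B to the LUMO of partner A at B3LYP-D3(BJ)/def2-SVP, 6.2 eV, are about the same. The calculation places a net charge of 0.01 e on partner A at the transition state and a net charge of -0.01 e on partner B at the transition state.

What remains is the energy of the passage. Throughout, the level is ωB97M-V/def2-TZVP//B3LYP-D3(BJ)/def2-SVP in the gas phase, the energies are given in electronic energy and a barrier is counted from the separated molecules, unless something else is named. The climb comes out as a barrier of 15.1 kcal/mol in electronic energy above the separated molecules at ωB97M-V/def2-TZVP//B3LYP-D3(BJ)/def2-SVP in the gas phase. The step ends with a -25.2 kcal/mol reaction energy in electronic energy between the separate, relaxed molecules of the two sides at ωB97M-V/def2-TZVP//B3LYP-D3(BJ)/def2-SVP in the gas phase.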